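Let us put the reactant end on the board, with every bond as drawn. On the left stands `CC#[N+][S-]`, and with labels it is `C[C:2]#[N+:4][S-:7]`. It is a chain of three heavy atoms with a methyl group at one end. C2 carries that methyl group and is joined by a triple bond to N4, which bears the formal positive charge. S7 is bonded to N4 and bears the formal negative charge. Beside it we write `C#C`, labelled `[CH:6]#[CH:3]`: two carbons, C6 and C3, joined by a triple bond, each with one hydrogen.

On the right of the arrow goes `Cc1ccsn1`, a five-membered ring with no formal charges. With labels it is `C[c:2]1[n:4][s:7][cH:3][cH:6]1`. Walking round it, we pass C2, N4, S7, C3 and C6, and then we are back at C2, which still holds the methyl group. Every atom of the two molecules on the left is in this one molecule.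

Comparing the two sides, we see that two bonds must form: C2-C6 and S7-C3. C2-N4 and C6-C3 are drawn as triple bonds on the left and as ring bonds on the right.

As drawn, from left to right, this step is a 1,3-dipolar cycloaddition of a nitrile sulfide to an alkyne.

That leaves three things open. How high is the climb between the two ends? Where along the path does the transition state lie? And do the two new bonds change together or one after the other?

Let us label the energy axis: barriers are counted from the complex of the two partners; unless something else is named they are given in electronic energy, in the gas phase, at B3LYP-D3(BJ)/def2-SVP. The bonds get a convention of their own: bond orders are Wiberg bond orders in the IAO basis and charges are IAO charges.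

Now we take the pen along the path to the top of the climb. Where is that top? In the calculation, the transition state lies at 21% of the stretch of the path in which the bonds change. Judged by how far the bond changes have come, the transition state is early.

At that top we look at the two new contacts, their lengths and their bond orders: at 21% of the stretch of the path in which the bonds change the electronic energy at B3LYP-D3(BJ)/def2-SVP in the gas phase is 12.3 kcal/mol above the complex of the two partners, with C2-C6 at 2.27 Å (bond order 0.24), S7-C3 at 2.80 Å (0.22).

We write the height of the climb next to that structure. The calculation gives a barrier in electronic energy above the complex of the two partners at B3LYP-D3(BJ)/def2-SVP in the gas phase that comes to 12.3 kcal/mol. Right beside it on the board stands a barrier in electronic energy above the complex of the two partners at ωB97M-V/def2-TZVP//B3LYP-D3(BJ)/def2-SVP in the gas phase that comes to 15.3 kcal/mol.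

Back to the two new bonds. Does one of them stand apart from the other at the transition state? At the transition state, C2-C6 and S7-C3 are about equally far along.

And over the whole stretch, where does each bond reach its midway mark? C2-C6 is half changed at 41% of the stretch of the path in which the bonds change, and S7-C3 is half changed at 47% of that stretch. Along the path the bonds change in one stage.

Now we move the pen on along the path. The two contacts are again what we look at, with their bond orders, and we set them under the values from the top of the climb: at 100% of the stretch of the path in which the bonds change the electronic energy at B3LYP-D3(BJ)/def2-SVP in the gas phase is 71.4 kcal/mol below the complex of the two partners, with C2-C6 at 1.45 Å (bond order 1.19), S7-C3 at 1.87 Å (1.13).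

At 100% of that stretch the path is not yet at its end: the energy there lies 5.1 kcal/mol above the minimum at the product end of the path. The calculation finds a reaction energy in electronic energy between the minima at the two ends of the path at B3LYP-D3(BJ)/def2-SVP in the gas phase that comes to -76.5 kcal/mol.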